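`CN(C)C(=O)[CH:3]=[N+:5]=[N-:8].CC(=O)[C:6]#[CH:9]`

What happens between this diazo compound and this alkyne, and how do I read its barrier?

The bonds change in a ring of five reacting atoms at the saddle point, C3, N5, N8, C6 and C9, and the reaction as drawn is `CN(C)C(=O)[CH:3]=[N+:5]=[N-:8].CC(=O)[C:6]#[CH:9]>>CC(=O)[C:6]1=[CH:9][C@@H:3](C(=O)N(C)C)[N:5]=[N:8]1`. The step drawn here, read from left to right, is a 1,3-dipolar cycloaddition of a diazo compound to an alkyne.

Take the diazo compound on its own. C3 carries one hydrogen and the carbonyl carbon of a dimethylamide group, and a double bond joins it to N5. A second double bond joins N5 to N8, the terminal nitrogen. As drawn, N5 bears a formal positive charge and N8 a formal negative charge, and the molecule as a whole is neutral.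

Now the alkyne. A triple bond joins C6 and C9. C6 carries an acetyl group, attached through its carbonyl carbon, and C9 is the terminal carbon, with one hydrogen.

The diazo compound offers a chain of three atoms, C3, N5 and N8, and the two ends of that chain pair with the two alkyne carbons: C3 with C9, and N8 with C6. Two bonds form, C3-C9 and N8-C6, and no drawn bond breaks. In the same step, C3-N5 drops to a single bond and C9-C6 drops from a triple to a double bond. N5-N8 is drawn as a double bond on both sides of the arrow. Bonds within the acetyl and dimethylamide groups are drawn the same on both sides too.

The product holds a new ring, closed by C3-C9 and N8-C6, and it carries no formal charges. C3 now bears a hydrogen, the dimethylamide group, N5 and C9, and it is a stereocentre as drawn, while C6 now bears N8 beside its acetyl group.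

B3LYP-D3(BJ)/def2-SVP for energies, geometries and harmonic frequencies alike, ideal gases at 298.15 K and 1 atm each; in this class two molecules meet at the saddle point, and barriers count from the separated molecules. A Gibbs free energy of activation adds to the electronic barrier the changes in zero-point energy, thermal enthalpy and, times minus the temperature, entropy. The barrier goes from 8.7 kcal/mol in electronic energy to 22.2 kcal/mol in free energy: by +13.5 kcal/mol. The entropy term alone comes to +12.7 kcal/mol: at the saddle point two molecules move as one unit, and free motion has turned into vibration. Over 227 counted reactions of the class: a median of +12.8 kcal/mol, +11.6 kcal/mol to +14.4 kcal/mol for four in five; here it lies inside that range. Among these reactions a correction of +12.8 kcal/mol brought the electronic barrier to the one in free energy, within a margin of 1.6 kcal/mol, in at least four cases in five. This reaction's own sum, 21.5 kcal/mol, misses the computed 22.2 kcal/mol by 0.7 kcal/mol: inside the margin.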